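The forecaster thought first of an amino group wandering along a carbon chain. In `C=[C:6]=[C:9](C)[C:5](N)(O)[NH2:7]` the nitrogen N7 sits on the saturated carbon C5. That carbon also carries a second amino group and a hydroxyl group. Next to C5 stands C9, which bears a methyl group and is one end of an allene. C6 is the middle carbon of that allene. In `C=[C:6](/[C:9](C)=[C:5](/N)O)[NH2:7]` the nitrogen N7 is found on C6.

Which bonds must change? C6-N7 forms and C5-N7 breaks. As drawn, C9-C6 drops to a single bond and C5-C9 rises to a double bond. The atoms C5, C9, C6 and N7 make up a ring of four atoms at the transition state.

How would the breaking bond behave? The forecaster reasoned that the amino and hydroxyl groups left on C5 should support positive charge there through their lone pairs. It reasoned that the leaving nitrogen would keep its electrons and attack the middle allene carbon, which it pictured as open to a nucleophile. The forecaster pictured the nitrogen as bridging over C9 throughout, so that the two carbons it joins would stay close to each other. From this the forecaster expected a breaking bond stretched well beyond its resting length. It expected the forming bond to be somewhat longer still.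

How high would the climb be? The forecaster held that a shift through so small a bridged ring should be costly in itself. It argued that the support for charge at C5 and the readiness of the middle allene carbon to accept the nitrogen would bring the cost down.

Where on the path would the saddle point lie? The forecaster expected a step that releases energy, which should push the saddle point toward the reactant side. It judged that the geometry of the migration would be so symmetric that the saddle point should count as central.

What geometry does the calculation give? The starting structure has C5-N7 at 1.45 Å at the reactant end of the path. The saddle point shows C6-N7 at 1.80 Å and C5-N7 at 1.57 Å at the transition state. When the migration is over, the calculation gives C6-N7 at 1.44 Å at the product end of the path.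

How far have the bonds changed at that point? A word on terms is needed here: by bond order is meant the Wiberg bond order in the IAO basis, by charge the IAO charge, at B3LYP-D3(BJ)/def2-SVP. The calculation gives C6-N7 with a bond order of 0.56 at the transition state and C5-N7 with a bond order of 0.81. In terms of progress, C6-N7 has covered 54% of the way to its product bond order, while C5-N7 has covered 20% of the way to its product bond order. On the sequence, along the path C5-N7 lags behind C6-N7. As for the overall course, the path runs in two stages through a single transition state, with no minimum between them.

What happens to the charges? At the start the calculation puts 0.41 e on C5 at the reactant end of the path and -0.57 e on N7. At the saddle point it finds 0.42 e on C5 at the transition state and -0.39 e on N7.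

What does the migration cost? The convention comes before the number: unless something else is named, an energy here is an electronic energy at ωB97M-V/def2-TZVP on geometries from B3LYP-D3(BJ)/def2-SVP in the gas phase, and a barrier is counted from the minimum at the reactant end of the path. The calculation gives a 43.2 kcal/mol barrier in electronic energy above the minimum at the reactant end of the path at ωB97M-V/def2-TZVP//B3LYP-D3(BJ)/def2-SVP in the gas phase. For the whole step it gives a reaction energy of -22.8 kcal/mol in electronic energy between the minima at the two ends of the path at ωB97M-V/def2-TZVP//B3LYP-D3(BJ)/def2-SVP in the gas phase.

Now the guesses can be taken one by one. On the new bond to nitrogen: the blind forecast of 2.10 Å for C6-N7 at the transition state came out 0.30 Å too long. On the old one: the forecast of 2.00 Å for C5-N7 came out 0.43 Å too long. On the climb: the blind forecast of 35.0 kcal/mol for the barrier in electronic energy above the minimum at the reactant end of the path at ωB97M-V/def2-TZVP//B3LYP-D3(BJ)/def2-SVP in the gas phase came out 8.2 kcal/mol too low. On the place of the saddle point along the path: the blind forecast that the transition state would be central does not hold: the saddle point is early.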